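What sits at the reacting atoms of `COC(OC)[C:7]#[N+:8][CH-:6]/[C:9](C)=[N:2]/C>>COC(OC)[c:7]1[n:2](C)[c:9](C)[cH:6][n:8]1`? As drawn, from left to right, this step is a ring closure of a C-imidoyl nitrile ylide to an imidazole.

C7 carries a dimethoxymethyl group: one carbon with two methoxy groups and a hydrogen. Its other neighbour is N8, joined to C7 by a triple bond and drawn with the formal positive charge. Next along the chain stands C6, which bears one hydrogen and the formal negative charge. C6 is joined to C9, and C9 bears a methyl group and a double bond to N2. N2 bears a methyl group of its own.

How are these atoms arranged? The five atoms C7, N8, C6, C9 and N2 make an open chain, with C7 at one end and N2 at the other.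

Which bonds change? One bond forms: the new bond C7-N2 joins the two ends of the chain. No bond breaks. C9-N2 drops to a single bond. C6-C9, drawn single in the ylide, gains double-bond character. C7-N8, a triple bond in the ylide, is a ring bond in the product.

What is new in the product? The imidazole is a five-membered ring of C7, N2, C9, C6 and N8, and both formal charges are gone. N2 is now a ring nitrogen bonded to C7, C9 and its methyl group. N8 is the second ring nitrogen, bonded to C7 and C6 alone. C7 now bears the dimethoxymethyl group as a ring carbon.

Barriers from the reactant at its lowest located minimum, in electronic energy, in the gas phase, on geometries optimised at B3LYP-D3(BJ)/def2-SVP. This step's barrier reads 3.6 kcal/mol at B3LYP-D3(BJ)/def2-SVP and 3.5 kcal/mol at B3LYP-D3(BJ)/def2-TZVP, a move by -0.1 kcal/mol. Among the 40 steps of its class computed alike the median move is +0.4 kcal/mol; between -0.1 kcal/mol and +0.7 kcal/mol lie eight of ten: this step lies at the lower edge of that span. A small median move, +0.4 kcal/mol: what counts on a next step of this class computed alike is the allowance, 0.5 kcal/mol around the barrier at B3LYP-D3(BJ)/def2-SVP with the median added: it held in eight of ten or more of these steps. For this step too the sum came within the allowance: 4.0 kcal/mol, 0.5 kcal/mol from its barrier at B3LYP-D3(BJ)/def2-TZVP; with nothing added the two barriers lie 0.1 kcal/mol apart; this step is one of the 40 steps counted.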